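Notes to self on what "the barrier" means for this one. Groups first. In `F[C:4](=[CH2:8])[CH:2]=[O:6]` a fluorine sits on C4, which stands between the methylene end C8 and the aldehyde carbon C2, and O6 is the carbonyl oxygen on C2. In `C/[CH:7]=[CH:9]/Sc1ccccc1` a methyl group sits on C7, and a sulfur carrying a phenyl ring sits on C9. The whole step as drawn: `F[C:4](=[CH2:8])[CH:2]=[O:6].C/[CH:7]=[CH:9]/Sc1ccccc1>>C[C@H:7]1[CH2:8][C:4](F)=[CH:2][O:6][C@@H:9]1Sc1ccccc1`

As drawn, from left to right, this step is a hetero-Diels-Alder reaction of a heterodiene with an alkene. The group on the alkene carbon without the donor sits under the heterodiene's two inner atoms, and the donor group on the alkene points away from them.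

Reading the drawing: two bonds form, C8-C7 and O6-C9, and a ring of six atoms closes. C8-C4, C2-O6 and C7-C9 each drop to a single bond, and C4-C2 rises to a double bond. Two things are open. How high is the saddle point of this step? And what happens to that height each time the kind of energy quoted is changed?

Convention for these notes: unless something else is named, an energy here is an electronic energy at ωB97M-V/def2-TZVP on geometries from B3LYP-D3(BJ)/def2-SVP in the gas phase and a barrier is counted from the separated molecules. For this step the calculation finds a barrier that comes to 21.9 kcal/mol in electronic energy above the separated molecules at ωB97M-V/def2-TZVP//B3LYP-D3(BJ)/def2-SVP in the gas phase. That is the bare number, and every figure below belongs to this same saddle point.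

Now go through the kinds of energy one at a time. Zero-point energy is the vibrational energy a molecule keeps even in its lowest vibrational state, and the bare electronic energy leaves it out. With that term included, the step has a barrier that comes to 23.7 kcal/mol in electronic energy with zero-point energy above the separated molecules at ωB97M-V/def2-TZVP//B3LYP-D3(BJ)/def2-SVP in the gas phase. Moving on to enthalpy, the same saddle point carries a barrier that comes to 23.0 kcal/mol in enthalpy above the separated molecules at ωB97M-V/def2-TZVP//B3LYP-D3(BJ)/def2-SVP in the gas phase. Free energy is the next stop, where the step has a barrier that comes to 37.4 kcal/mol in free energy (harmonic, 1 atm) above the separated molecules at ωB97M-V/def2-TZVP//B3LYP-D3(BJ)/def2-SVP in the gas phase. For that same swap of energy kind, at B3LYP-D3(BJ)/def2-SVP in the gas phase, free energy (harmonic, 1 atm) in place of electronic energy raises the barrier, counted from the separated molecules, by 15.5 kcal/mol. Now the treatment of the low modes: the step shows a barrier that comes to 37.8 kcal/mol in free energy (low modes after Grimme, 1 atm) above the separated molecules at ωB97M-V/def2-TZVP//B3LYP-D3(BJ)/def2-SVP in the gas phase. Last comes the standard state, and the harmonic treatment gives a barrier that comes to 35.5 kcal/mol in free energy (harmonic, 1 M) above the separated molecules at ωB97M-V/def2-TZVP//B3LYP-D3(BJ)/def2-SVP in the gas phase. With the low modes treated as before, the same standard state gives a barrier that comes to 35.9 kcal/mol in free energy (low modes after Grimme, 1 M) above the separated molecules at ωB97M-V/def2-TZVP//B3LYP-D3(BJ)/def2-SVP in the gas phase.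

Where does the step lead? The path has a reaction energy that comes to -21.3 kcal/mol in electronic energy between the minima at the two ends of the path at B3LYP-D3(BJ)/def2-SVP in the gas phase. The step ends on a reaction energy that comes to -24.6 kcal/mol in electronic energy between the minima at the two ends of the path at ωB97M-V/def2-TZVP//B3LYP-D3(BJ)/def2-SVP in the gas phase.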